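To the forecaster, the first thought on seeing `CC[C@H](C)C(C)=O` fall apart into `C/C=C\C` and `CC=O` was that the hydrogen should go to the carbonyl carbon and not to the oxygen. The forecaster reasoned that a ring of four reacting atoms would make for a very costly saddle point. It thought the methyl groups on the new double bond would help somewhat, but it reasoned that this help could not pay for the four-centre arrangement. The barrier was expected to be very high on these grounds.

The forecaster argued that the step should cost energy overall, since two single bonds would be traded for a weaker pi bond and an aldehyde carbon-hydrogen bond. From that the forecaster concluded that the transition state should be late. The forecaster pictured the hydrogen sitting roughly between its two carbons, and it guessed that the two distances to hydrogen would be alike and both stretched beyond a normal bond.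

Here is what the drawn structures say, with labels: `C[C:7](=O)[C@@H:5](C)[CH2:3]C>>C/[CH:3]=[CH:5]\C.C[CH:7]=O`. The bond C3-H3 breaks and the bond C5-C7 breaks. The bond C7-H3 forms, which turns the acetyl group into the aldehyde. The bond C5-C3 rises to a double bond, which gives the butene. The atoms H3, C3, C5 and C7 make up the ring of four atoms at the saddle point.

Now to the geometry of that ring. The calculation gives lengths of 1.24 Å for C7-H3 and 1.64 Å for C3-H3 and 1.78 Å for C5-C7 at the transition state. For the hydrogen and its two carbons, C3-H3 at the transition state, 1.64 Å, is longer than C7-H3, 1.24 Å.

Lengths alone do not tell a bench chemist how much bond is there, and bond orders help with that. A word on what they mean: the bond orders are of Wiberg's kind, in the IAO basis and the charges are IAO charges, at B3LYP-D3(BJ)/def2-SVP on the data set's geometries. The calculation gives a bond order of 0.60 for C7-H3 at the transition state and a bond order of 0.24 for C3-H3. The carbon-carbon bond that has to go shows a bond order of 0.62 for C5-C7, and the bond that becomes the alkene shows a bond order of 1.18 for C5-C3. On how far each has come: C7-H3 has made 67% of its change in bond order, and C3-H3 has made 75% of its change in bond order. For the carbon-carbon bond, C5-C7 has made 36% of its change in bond order. Set against the hydrogen's old bond, at the transition state, C5-C7 is less advanced than C3-H3. Over the whole set, the three forming and breaking bonds have made 59% of their change in bond order on average at the transition state. The calculation also gives a synchronicity of 0.80 at the transition state.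

The charges in the ring come next. The calculation puts 0.27 e on C7 at the transition state and -0.18 e on C5. The hydrogen itself carries 0.06 e on H3.

What does all this cost? On the convention: energies are given in electronic energy at B3LYP-D3/TZVP in the gas phase, unless something else is named, and a barrier is counted from the reactant as the data set optimised it on its own. The energies are the RGD1 data set's own, at B3LYP-D3/TZVP; the set assigned the saddle point to this reaction with a trained classifier and reports no path followed from it at a DFT level; bond orders and charges are ours, at B3LYP-D3(BJ)/def2-SVP on the data set's geometries. The calculation gives a barrier of 79.7 kcal/mol in electronic energy at B3LYP-D3/TZVP in the gas phase (above the reactant as the data set optimised it on its own). For the balance between the two sides it gives a reaction energy of 26.7 kcal/mol in electronic energy at B3LYP-D3/TZVP in the gas phase (between the molecules of the two sides, each as the data set optimised it on its own). For the back reaction, aldehyde plus butene, it gives a reverse barrier of 53.0 kcal/mol in electronic energy at B3LYP-D3/TZVP in the gas phase (above the separate products, each as the data set optimised it on its own).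

That leaves the guesses, one by one. On the height: the blind forecast of 79.0 kcal/mol for the barrier in electronic energy at B3LYP-D3/TZVP in the gas phase (above the reactant as the data set optimised it on its own) came out 0.7 kcal/mol too low, which counts as a hit. On where the saddle point lies: the blind forecast that the transition state would be late does not hold: the transition state is central. On the new bond to hydrogen: the blind forecast of 1.40 Å for C7-H3 at the transition state came out 0.16 Å too long. On the old bond to hydrogen: the forecast of 1.40 Å for C3-H3 came out 0.24 Å too short.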